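The bonds to account for in `N#C[C:5]1(C#N)[CH:7]=[CH:10][CH:4]=[CH:6][CH2:2][S:1]1(=O)=O>>N#C[C:5](C#N)=[CH:7]/[CH:10]=[CH:4]\[CH:6]=[CH2:2].O=[S:1]=O` are C5-S1 and C2-S1. As drawn, from left to right, this step is a cheletropic loss of sulfur dioxide from a 2,7-dihydrothiepine 1,1-dioxide to a hexa-1,3,5-triene whose middle double bond is cis along the chain. The reactant is a seven-membered ring, and six of its members are carbon. Its sulfur, S1, carries two oxygens and is bonded to C5 and C2. C5 bears two cyano groups and no hydrogen, and its remaining ring partner is C7. C2 is a methylene carbon, with two hydrogens, and its remaining ring partner is C6. The four carbons C7, C10, C4 and C6 link these two ends, and each of them carries one hydrogen. One product is an open chain of six carbons, with the two cyano groups on C5 at one terminus and the methylene end C2 at the other. S1 and its two oxygens make up the other product, sulfur dioxide. On the product side, C5-S1 and C2-S1 are gone, and no bond joins two atoms that stood unbonded in the reactant. C5-C7, C10-C4 and C6-C2 each rise to a double bond. C7-C10 and C4-C6 each drop to a single bond. Reaction energies are differences between the separate, relaxed molecules of the two sides; the comparison is of electronic energies in the gas phase; both levels are run on one set of geometries, from B3LYP-D3(BJ)/def2-SVP. From B3LYP/def2-SVP to B3LYP-D3(BJ)/def2-SVP this step's reaction energy goes from -21.6 kcal/mol to -9.3 kcal/mol: the reaction energy shifts by +12.3 kcal/mol. For this class (137 counted steps), the median shift is +8.9 kcal/mol, with eight of ten between +8.4 kcal/mol and +9.9 kcal/mol; this step is among those counted and lies over that span. For a further step in this class, the estimate of the reaction energy at B3LYP-D3(BJ)/def2-SVP is the value at B3LYP/def2-SVP plus 8.9 kcal/mol, allowing 1.0 kcal/mol, as far as that span reaches from the median; what the margin covers is the shift's spread among the counted steps, not the error of either level. For this step the rule yields -21.6 kcal/mol plus 8.9 kcal/mol, that is -12.7 kcal/mol; at B3LYP-D3(BJ)/def2-SVP the calculation gives -9.3 kcal/mol, a gap of 3.4 kcal/mol, outside the margin. B3LYP-D3(BJ)/def2-SVP puts this step's reaction energy too low: on the same geometries ωB97M-V/def2-TZVP gives -1.9 kcal/mol.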